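I read a scheme like this the way I read any route: what stands on the left, what stands on the right, and what has to go. We begin at the reactant end of the path, with the ring on the left of `C[C@H:6]1[CH:9]=[C:7](CC#N)[CH2:1][S:3]1(=O)=O>>C/[CH:6]=[CH:9]/[C:7](CC#N)=[CH2:1].O=[S:3]=O`. As drawn, from left to right, this step is a cheletropic loss of sulfur dioxide from a 3-sulfolene to a diene.

The ring has five atoms: S3, C6, C9, C7 and C1. S3 is bonded to both C6 and C1, and it carries two oxygens, each drawn with a double bond. C6 carries a methyl group and one hydrogen, and it is a stereocentre as drawn. C1 is a plain methylene. The ring double bond is C9-C7. C9 carries one hydrogen, and C7 carries the side chain, a methylene with a cyano group on it.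

Now the right-hand side. The ring is gone, and one molecule has become two: sulfur dioxide, `O=[S:3]=O`, and the open carbon chain, the diene `[CH2:1]=[C:7](/[CH:9]=[CH:6]/C)CC#N`. C6-S3 breaks and C1-S3 breaks. C6-C9 rises to a double bond. C7-C1 rises to a double bond. C9-C7 drops to a single bond. C6 is a stereocentre on the left and a plain alkene carbon on the right. The methyl group, the side chain and the sulfur-oxygen bonds are drawn the same on both sides. The two carbons on sulfur differ as drawn: C6 has the methyl group, and C1 has two hydrogens.

That leaves three things open. How high is the top of the climb? Where along the path does it stand? Do the two bonds to sulfur go together or one after the other?

For the numbers, what follows is electronic energy at B3LYP-D3(BJ)/def2-SVP in the gas phase wherever nothing else is named, with each barrier counted from the minimum at the reactant end of the path. For the bonds, by bond order is meant the Wiberg bond order in the IAO basis, by charge the IAO charge.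

The things to look at on the ring are the two bonds to sulfur, their lengths and their bond orders. At 1% of the stretch of the path in which the bonds change the electronic energy at B3LYP-D3(BJ)/def2-SVP in the gas phase is 5.5 kcal/mol above the minimum at the reactant end of the path, with C6-S3 at 1.91 Å (bond order 0.68), C1-S3 at 1.86 Å (0.71).

Next, look to the top of the climb, the one height a chemist planning this step wants to know. The calculation puts the climb at a barrier of 19.3 kcal/mol in electronic energy above the minimum at the reactant end of the path at B3LYP-D3(BJ)/def2-SVP in the gas phase. Beside it stands a barrier of 32.7 kcal/mol in electronic energy above the minimum at the reactant end of the path at ωB97M-V/def2-TZVP//B3LYP-D3(BJ)/def2-SVP in the gas phase.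

Where does that top stand along the way? The transition state lies at 57% of the stretch of the path in which the bonds change. Judged by how far the bond changes have come, the transition state is central. And in how many stages does the path run? The path runs in one stage.

Back to the two bonds to sulfur, which carry the question of order. At the transition state, C1-S3 is less advanced than C6-S3. Each of the two also has its own midpoint on the way from intact to gone. C6-S3 is half changed at 49% of the stretch of the path in which the bonds change, and C1-S3 is half changed at 61% of that stretch.

The last place to look is the far edge of the stretch, with the same two bonds in view. How much of them is left there? At 100% of the stretch of the path in which the bonds change the electronic energy at B3LYP-D3(BJ)/def2-SVP in the gas phase is 8.9 kcal/mol above the minimum at the reactant end of the path, with C6-S3 at 2.87 Å (bond order 0.04), C1-S3 at 2.77 Å (0.08). At 100% of that stretch the path is not yet at its end: the energy there lies 7.3 kcal/mol above the minimum at the product end of the path. For the whole step the calculation has a reaction energy in electronic energy between the minima at the two ends of the path at B3LYP-D3(BJ)/def2-SVP in the gas phase that comes to 1.6 kcal/mol. B3LYP-D3(BJ)/def2-SVP puts this step's reaction energy too low: on the same geometries ωB97M-V/def2-TZVP gives +14.1 kcal/mol.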